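In `O=[S@@:4]1[O:2][CH2:5][CH:7]=[CH:3][C@@H:8]1c1c(F)c(F)c(F)c(F)c1F>>O=[S:4]=[O:2].Fc1c(F)c(F)c(/[CH:8]=[CH:3]/[CH:7]=[CH2:5])c(F)c1F` the carbon C8 bears a pentafluorophenyl group and one hydrogen, and it is bonded to S4 and to C3. All five free positions of that aryl ring carry fluorine, so both carbons flanking the point of attachment to C8 bear a fluorine atom. S4 carries a terminal oxygen atom beside its ring neighbours O2 and C8, and S4 and C8 are the two stereocentres of the drawn reactant. C5 is a methylene group between O2 and C7, while C7 and C3 each carry one hydrogen and are joined by the one carbon-carbon double bond of the ring. The reactant ring has six members, and its atoms run S4, O2, C5, C7, C3, C8. The step drawn here, read from left to right, is a retro-hetero-Diels-Alder loss of sulfur dioxide from a sultine to a diene.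

Setting the two sides against each other gives the bond changes. Two single bonds of the ring break: C8-S4 and C5-O2. No bond forms between atoms that were unbonded in the reactant. The breaking of these two bonds separates S4, O2 and the terminal oxygen as sulfur dioxide, and it leaves an open chain of four carbons, C8, C3, C7 and C5, with the aryl group still on C8. O2-S4 rises to a double bond, so the sulfur of the product holds two double bonds to oxygen. C8-C3 rises to a double bond, C7-C5 rises to a double bond, and C3-C7 drops to a single bond. The one carbon-carbon double bond of the sultine thus gives way to the two double bonds of the diene. C5 becomes the terminal methylene of that diene, and C8 becomes its aryl-bearing end, with the C8-C3 double bond drawn as E. No hydrogen changes its carbon. Neither product has a stereocentre. All six bond changes belong to the same step, and at the saddle point the reacting atoms form a ring of six atoms, with an endo shape of the transition state.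

Energies are electronic, at B3LYP-D3(BJ)/def2-SVP in the gas phase, counted from the minimum at the reactant end of the path; how far a bond has come means the share made of its change in Wiberg bond order between the path's two ends. 17.3 kcal/mol up to the saddle point, +4.7 kcal/mol from end to end of the path. The saddle point has C8-S4 at 2.42 Å (bond order 0.32) and C5-O2 at 1.85 Å (bond order 0.49). At the saddle point the two breaking bonds have come 55% of their way on the mean; its class, 63 steps computed alike, has a median of 56%, with eight of ten from 52% to 57%: this step lies inside that span. Of these steps the half with a reaction energy of +7.4 kcal/mol or under has its saddle points at a median of 54%, the other half at 56%: in this class the bonds have come less far at the saddle points of the less uphill steps; this step is of the less uphill half. Three classes computed alike, in the order of their median reaction energies, each with that median and with the median of how far the bonds have come at its saddle points: 39 steps of the kind a gas-phase shift of a hydrogen from oxygen to silicon within the Lewis adduct of a silylene with a single water or alcohol molecule, the second half of the insertion into the O-H bond: -55.9 kcal/mol, 60%; 75 steps of the kind a transfer of two hydrogens from formic acid to an imine, drawn as one step: -19.4 kcal/mol, 50%; this step's own class, 63 steps: +7.4 kcal/mol, 56%. Within 4 points of the median of this step's class: there lie eight of ten or more of its steps, and so much a next step of the class has to allow for; less far the less uphill that next step is.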